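A: How high is the barrier in this gold step?

B: Start from the drawing. `[Au+:4]<-1(<-[P:7](C)(C)c2ccccc2)<-[C:5](#[C:3]1C)c1cccc(c1[NH2:1])NC(c1cc2c(cc1)nccn2)=[O:2]>>[Au:4](<-[P:7](c1ccccc1)(C)C)[C:5]1c2cccc(NC(=[O:2])c3ccc4nccnc4c3)c2[NH2+:1][C:3]=1C`

A: What sits on the metal?

B: At the start Au4 holds dimethylphenylphosphine. Au4 also sits on C5 and C3 of the alkyne. C3 carries a methyl group, and C5 carries the aryl ring. N1 sits on the ring carbon beside that link, and H1 sits on N1. O2 is the carbonyl oxygen of the amide on the next ring carbon, and that amide carries a quinoxaline. The step is the attack of an ortho heteroatom on an aryl alkyne bound to gold. As drawn, C3-N1 forms, and Au4-C3 breaks. Behind both geometries and energies stands OrbMol v2 (a neural network potential). The whole is a cation with one charge, taken without a counterion.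

A: The forecaster was given the drawing, the kind of step, the method and a note on the starting form, and no number. The forecaster reasoned that the cationic gold pulled electron density from the alkyne and slid toward C5, leaving C3 electrophilic, with the methyl group helping it carry positive charge. It judged the five-membered closure by N1 somewhat awkward, with the nitrogen approaching at a bent angle and its lone pair twisting out of conjugation with the ring. Aniline-type nitrogen seemed only a moderate nucleophile, yet the cationic activation looked strong, and the forecaster settled on a modest barrier. It saw a strong gold-carbon bond at C5 in the product, offset by costly charge on N1, which a hydrogen bond from that nitrogen to O2 eased. It placed the saddle point fairly early to middling, with gold already well slipped.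

B: OrbMol v2 approximates ωB97M-V/def2-TZVPD, and a small network trained at this level on similar steps corrected the electronic energies. The electronic energies hold no zero-point energy. Barriers count from the starting minimum, as gas-phase electronic energy, unless noted. The step takes a climb of 14.9 kcal/mol in electronic energy to the saddle point. The path began from a single starting conformer. The guess of 11.0 kcal/mol for the barrier in electronic energy was 3.9 kcal/mol too low.

A: And with the thermal terms?

B: The correction enters the electronic energy only, and the thermal terms are the potential's own. The step then takes a free energy barrier of 14.4 kcal/mol at 298 K and one atmosphere (Grimme's treatment of low modes).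

A: Where does the step end?

B: The second minimum sits 13.6 kcal/mol below the first in electronic energy. On end minus start in electronic energy the forecaster named -7.0 kcal/mol, which is 6.6 kcal/mol too high. In free energy at 298 K the end lies at -10.2 kcal/mol against the start. The end form faces an activation barrier of 28.5 kcal/mol in electronic energy for the way back.

A: What do the distances read?

B: C3-N1 runs from 2.41 Å in the transition state to 1.50 Å in the product form. On C3-N1 in the transition state the forecaster offered 2.02 Å, which is 0.39 Å too short. At the transition state Au4-C3 is 2.66 Å; it is 2.28 Å in the reactant form and 3.07 Å in the product form. The forecast of 2.62 Å for Au4-C3 at the transition state was 0.04 Å too short. Au4-C5 is 2.32 Å in the reactant form, 2.12 Å at the saddle and 2.06 Å in the product form. C5-C3 comes to 1.25 Å at the transition state, against 1.23 Å in the reactant form and 1.34 Å in the product form. At the transition state the angle Au4-C5-C3 comes to 101°; it is 73° in the reactant form and 127° in the product form. The distance H1···O2 reads 1.9 Å at the saddle, against 2.0 Å in the reactant form and 1.7 Å in the product form.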